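Begin with what is drawn: `o1nc(CCCc2ccc3c(NCCC3)n2)nc1C[C@H]([C:9]#[CH:2])CC(O)=O.c1(ccc(cc1)F)C[N:6]=[N+:3]=[N-:1]>>[n:3]1[n:1][c:9]([C@@H](Cc2onc(n2)CCCc2nc3NCCCc3cc2)CC(O)=O)[cH:2][n:6]1Cc1ccc(cc1)F`. The substrate carries a terminal alkyne, in which C9 bears the branched chain and C2 bears hydrogen. The fluorobenzyl azide has its benzyl carbon on N6, with N3 in the middle and N1 as the outer nitrogen. The product side shows a five-membered triazole ring. C2-N6 forms, and C9-N1 forms. Read left to right, the step is a cycloaddition of an azide to a terminal alkyne that gives the 1,4-triazole.

What has to be known? What is the barrier, and how long is each new bond at the saddle point? Those questions can be put to the structures. The forecaster was shown the structures, the bonds that change, the method and what was asked, and no number.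

The forecaster reasoned that neither partner was strongly activated. It judged the alkyne close to a simple alkyl acetylene and the azide an ordinary alkyl type. It thought the fluorine too remote to matter. The forecaster expected the cost of distorting the azide and bending the alkyne to dominate the barrier. The large flexible substrate should offer contact to the azide, and the carboxylic acid might add a weak contact of its own. Those effects were expected to pull the transition state down somewhat.

For the lengths, the forecaster argued that the branched carbon C9 would be held further from N1. It reasoned that the unhindered C2 could approach N6 more closely. The forecaster assumed that the substituted azide nitrogen would be the more advanced bonding site. C2-N6 was therefore expected to be the short one of the pair, and C9-N1 the long one.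

A sceptic now asks what the numbers rest on. For the energies, the terms are these: numbers mean gas-phase electronic energy, measured from the separate molecules. The energies and coordinates are those of a neural network potential, OrbMol v2. The potential aims to copy ωB97M-V with def2-TZVPD. A small network trained on like steps at the potential's target DFT level corrected geometries and energies alike.

What is the overall balance of the step? The computation yields a reaction energy that comes to -75.3 kcal/mol between the separated, relaxed molecules of both sides. And how high is the climb? The answer is an 18.6 kcal/mol barrier, and the blind guess of 17.0 kcal/mol for the barrier lay 1.6 kcal/mol too low. The barrier is that of one initial conformer.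

What does the saddle point itself look like? One definition comes in here: charges and Wiberg bond orders are those of GFN2-xTB. For the alkyne and azide units, the computed structure shows a C2-C9 bond order of 2.55 at the transition state, an N6-N3 bond order of 1.43 and an N3-N1 bond order of 2.10. The two new bonds stand at a C2-N6 bond order of 0.29 and a C9-N1 bond order of 0.29.

What scale do the lengths need? The product supplies it, with C2-N6 measuring 1.35 Å at the product end of the path and C9-N1 at 1.36 Å in the path's last minimum.

That leaves the two distances themselves. The saddle point has C2-N6 at 2.10 Å at the saddle, and the forecast of 2.12 Å for C2-N6 proved 0.02 Å too long. On the side of the branched carbon, the computed structure has C9-N1 at 2.14 Å at the transition state, and the forecast of 2.28 Å for C9-N1 was 0.14 Å too long.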